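`O=C1OC[O:1][CH2:8]1`

I start with the bonds. C8-H8a breaks. C8-H8b breaks. H8a-H8b forms. Both hydrogens sit on the same carbon, C8, in `O=C1OC[O:1][CH2:8]1`, and they leave as one molecule, `[H][H]`.

What do I have around C8? The reactant is a ring of five atoms. C8 is bonded to the ring oxygen O1 on one side and to the carbonyl carbon on the other. Once both hydrogens are gone, C8 keeps only those two ring neighbours. The drawing of the other product, `[O-]C1=[C:8]=[O+:1]CO1`, answers that with formal charges: a positive one on O1, a negative one on the former carbonyl oxygen. C8-O1 rises to a double bond in that drawing, as does the bond from C8 to the former carbonyl carbon, and the carbonyl C=O drops to a single bond.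

Now the saddle point. The three atoms C8, H8a and H8b form a ring there. O1 stands outside that ring, and its bond to C8 is a changing bond that lies outside it. I commit to that picture and move on.

The saddle point and the minima on both sides were optimised at B3LYP-D3(BJ)/def2-SVP. The other levels are single points on those geometries.

My questions are plain. How high is the barrier for pulling two hydrogens off one carbon? What does each of the other levels give for it? How large is each shift against the level of the geometries?

I need a convention before any energy: unless something else is named, an energy here is an electronic energy at B3LYP-D3(BJ)/def2-SVP in the gas phase, and a barrier is counted from the minimum at the reactant end of the path.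

Barriers next, level by level. For this elimination, on the geometries optimised at B3LYP-D3(BJ)/def2-SVP, the saddle point's and those of the minima on both sides, the barrier in electronic energy above the minimum at the reactant end of the path in the gas phase comes to 88.1 kcal/mol at B3LYP-D3(BJ)/def2-SVP, 94.1 kcal/mol at M06-2X/def2-TZVP and 91.7 kcal/mol at ωB97M-V/def2-TZVP.

Then the reaction energies. How much does the product pair cost? At the level of the geometries the calculation finds a reaction energy of 80.5 kcal/mol in electronic energy between the minima at the two ends of the path at B3LYP-D3(BJ)/def2-SVP in the gas phase. The next level has a reaction energy of 80.9 kcal/mol in electronic energy between the minima at the two ends of the path at M06-2X/def2-TZVP//B3LYP-D3(BJ)/def2-SVP in the gas phase. The third yields a reaction energy of 79.1 kcal/mol in electronic energy between the minima at the two ends of the path at ωB97M-V/def2-TZVP//B3LYP-D3(BJ)/def2-SVP in the gas phase.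

Now the shifts, in the same order of levels. Set against B3LYP-D3(BJ)/def2-SVP, M06-2X/def2-TZVP//B3LYP-D3(BJ)/def2-SVP raises the barrier, counted from the minimum at the reactant end of the path, by 6.0 kcal/mol, both in electronic energy in the gas phase. Set against B3LYP-D3(BJ)/def2-SVP, ωB97M-V/def2-TZVP//B3LYP-D3(BJ)/def2-SVP raises the barrier, counted from the minimum at the reactant end of the path, by 3.7 kcal/mol, both in electronic energy in the gas phase.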